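`CC[C:1]#[N+:9][O-:2].O=C1CC[CH:3]=[C:5]1Br`

Notes to self on this step. The ring to hold in mind is the ring of five atoms at the saddle point, C1, N9, O2, C3 and C5, and the reaction that closes it is `CC[C:1]#[N+:9][O-:2].O=C1CC[CH:3]=[C:5]1Br>>CC[C:1]1=[N:9][O:2][C@H:3]2CCC(=O)[C@@:5]12Br`.

Go through the left side atom by atom. One partner is a nitrile oxide, `CC[C:1]#[N+:9][O-:2]`: an ethyl group on C1, a triple bond from C1 to N9, and O2 bonded to N9 alone. N9 carries the formal plus charge and O2 the formal minus charge, and the ends of this three-atom chain are C1 and O2. The other partner, `O=C1CC[CH:3]=[C:5]1Br`, is a bromocyclopentenone: a five-membered carbocycle with a ketone carbonyl, two methylene groups and the double bond between C5 and C3. C5 holds the bromine and is bonded to the carbonyl carbon. C3 holds a hydrogen and is bonded to a methylene group.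

Now what has to happen. The two ends of the chain each need a partner on the double bond. The carbon end goes to the carbon with the bromine, so C1-C5 forms. The oxygen end goes to the carbon with the hydrogen, so O2-C3 forms. C5-C3 drops to a single bond, and C1-N9 is drawn triple on the left and double on the right. The product is `CC[C:1]1=[N:9][O:2][C@H:3]2CCC(=O)[C@@:5]12Br`, with no formal charges left on N9 or O2. As drawn, it has a new five-membered ring of C1, N9, O2, C3 and C5, which shares the C5-C3 bond with the old carbocycle. C5 now has four neighbours, none of them hydrogen: bromine, the carbonyl carbon, C3 and C1. The ethyl group stays on C1, and the ketone stays as it was. C3 and C5 are both drawn as stereocentres.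

Energies are electronic, at B3LYP-D3(BJ)/def2-SVP; the barrier is counted from the complex of the two partners; each number in a solvent rests on single points at the gas-phase geometries and is set against the gas phase; 0.5 kcal/mol or less counts as about the same. The calculation gives the step a barrier of 17.2 kcal/mol in the gas phase. The conductor-like model lowers the barrier by 0.3 kcal/mol in acetonitrile and lowers it by 0.2 kcal/mol in toluene: both count as about the same as in the gas phase. SMD lowers the barrier by 0.2 kcal/mol in acetonitrile and raises it by 0.5 kcal/mol in toluene: both count as about the same as in the gas phase. The two continuum models part most for toluene: SMD gives a barrier 0.7 kcal/mol higher than the conductor-like model. By charge is meant the IAO charge. The labelled atoms are C1, N9 and O2 of the nitrile oxide and C3 and C5 of the carbocycle: at them C1-C5 and O2-C3 form, C5-C3 drops to a single bond, and C1-N9 goes from triple to double as drawn. Signs aside, the labelled atoms bear 0.13 e less charge at the transition state than at the reactant end of the path. In every 100 steps computed alike whose labelled atoms bear over 0.10 e less charge, signs aside, at the transition state, acetonitrile in the conductor-like model lowers the barrier in 31, raises it in 33 and leaves it about the same in 36: this step belongs to the 36 with about the same barrier; in SMD acetonitrile leaves this step's barrier about the same.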